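`C(c1c(O)c(C=O)c([c:4]c1O)OC[CH:8]=[CH2:1])(CCc1ccccc1)=O`

The bonds to name are C1-C4 and C1-C8, in `C(c1c(O)c(C=O)c([c:4]c1O)OC[CH:8]=[CH2:1])(CCc1ccccc1)=O>>O=C(CCc1ccccc1)c1c(O)c(c2OC[CH:8][CH2:1][c:4]2c1O)C=O`. C1-C4 forms, between the terminal carbon of the allyl group and the ring carbon C4. C1-C8 turns into a single bond. Nothing breaks as drawn, and no hydrogen moves. The step is an attack of an aryl radical on an allyl group that makes a six-membered ring.

Now the surroundings of the reacting atoms. C4 is the ring carbon that carries the unpaired electron in the reactant, and it bears no hydrogen. One of its ring neighbours holds a hydroxy group; the other holds the ether oxygen that ties the allyl group to the ring. Further round the ring stand a formyl group, a second hydroxy group and a ketone carbonyl carrying a two-carbon chain that ends in a phenyl ring. The tether between that ether oxygen and C8 is one methylene group. In the product, C8 carries the unpaired electron.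

How near do C1 and C4 stand at the transition state? How far has C1-C8 stretched there? How large is the barrier, and where does the step finish?

The calculation shows a C1-C4 distance of 2.35 Å at the transition state, beside C1-C8 measuring 1.34 Å at the saddle. The double bond of the allyl group appears as C1-C8 measuring 1.32 Å at the reactant end of the path. The new ring shows C1-C4 of length 1.51 Å at the path's end and C1-C8 measuring 1.48 Å at the product end.

The neural network potential OrbMol v2 provided both energies and geometries. Throughout, gas-phase free energy (Grimme's treatment of low modes, at 298 K and 1 atm) is meant, counted from the starting minimum. Closing this ring takes a 5.1 kcal/mol barrier. The step as a whole comes with a -39.8 kcal/mol reaction energy, from start to end of the path. The barrier comes from a single starting conformer. The potential imitates ωB97M-V in def2-TZVPD.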